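What could the forecaster see? Only the drawn structures, the list of bonds that change, the method and the medium. It saw no number of the calculation. I start from the same place.

The reactant is `[H]/N=[C:4]1\[C:7](=C)N[CH:8]=[C:5]1C`. I trace its ring: C4, C7, the ring nitrogen, C8, C5. Five atoms. C4 carries the imine nitrogen outside the ring. C7 carries the methylene group. C5 carries the methyl group. The product is `C=[C:7]1N[CH:8]1[C:5](C)=[C:4]=N`. Here C7, the nitrogen and C8 make a ring of three atoms. C5 hangs on C8, and C5, C4 and the imine nitrogen stand in a cumulated row. So I commit to the bonds. C4-C7 breaks. C7-C8 forms.

Now the forecast. The forecaster reasoned that the reactant ring is relaxed and conjugated. It reasoned that the product gives this up for a three-membered ring and a cumulated unit. The step should therefore cost energy, and the transition state was expected to look like the product side, that is, late. The forecaster pictured C4-C7 as already stretched a long way. It thought that C7-C8 would be only partly made, and that the shared nitrogen neighbour would keep that distance from being very long. The methylene and imine groups were expected to spread out some radical-like character. Even so, the forecaster judged that the barrier should rank with the stiffest thermal rearrangements of small rings.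

On to the calculation, geometry before energy. At the saddle point the reacting atoms C4, C5, C8 and C7 form a ring of four atoms. For the new bond I find a C7-C8 distance of 1.70 Å at the transition state. The forecast of 1.90 Å for C7-C8 was 0.20 Å too long. The old bond starts from a C4-C7 distance of 1.52 Å at the reactant end of the path. The optimised saddle point has a C4-C7 distance of 2.02 Å at the transition state. On this distance, the forecast of 2.25 Å for C4-C7 was 0.23 Å too long.

Next question: how far have the bonds come? A convention is needed: by bond order is meant the Wiberg bond order in the IAO basis, by charge the IAO charge, at B3LYP-D3(BJ)/def2-SVP. With that fixed, C7-C8 has made 61% of its change in bond order at the transition state, and C4-C7 has made 59% of its change in bond order. On average the two forming and breaking bonds stand at 60% of their change in bond order. As for the place of the saddle point on the path, the blind forecast that the transition state would be late does not hold: the transition state is central.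

Now the height. The convention for energies: barriers are counted from the minimum at the reactant end of the path; unless something else is named they are given in electronic energy, in the gas phase, at ωB97M-V/def2-TZVP//B3LYP-D3(BJ)/def2-SVP. The end points are separated by a reaction energy of 51.4 kcal/mol in electronic energy between the minima at the two ends of the path at ωB97M-V/def2-TZVP//B3LYP-D3(BJ)/def2-SVP in the gas phase. The climb itself comes out as a barrier of 97.2 kcal/mol in electronic energy above the minimum at the reactant end of the path at ωB97M-V/def2-TZVP//B3LYP-D3(BJ)/def2-SVP in the gas phase. The height, then: the blind forecast of 49.0 kcal/mol for the barrier in electronic energy above the minimum at the reactant end of the path at ωB97M-V/def2-TZVP//B3LYP-D3(BJ)/def2-SVP in the gas phase was 48.2 kcal/mol too low.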